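The reactant `C[C:2]12O[C:3]1(C)[CH:5](C)[NH:4]2` is a fused bicycle. A three-membered ring of oxygen, C2 and C3 shares the C2-C3 edge with a four-membered ring of C2, C3, C5 and N4. C2 bears a methyl group, the ring oxygen and the nitrogen N4, which carries one hydrogen. C3 bears a methyl group and the same oxygen. C5 bears a methyl group and one hydrogen and is bonded to N4. The product `[H]/[N:4]=[C:2](\C)O/[C:3](C)=[CH:5]/C` is an open chain in which the oxygen joins C2 and C3 as the sole link between them.

Setting the two drawings side by side gives the list of changes. C2-C3 breaks. C5-N4 breaks. C3-C5 rises to a double bond, and C2-N4 rises to a double bond. The four reacting atoms are those of the four-membered ring, so the transition state has a ring of four atoms, and the oxygen keeps both of its bonds.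

From the structures alone, the forecaster reasoned that the edge shared by both small rings should be the weakest bond of the molecule. It reasoned that positive character growing on C2 would be steadied by the lone pairs of oxygen and nitrogen, and that the oxygen bridge could adapt as the shared edge lengthened. The bond between C5 and N4 was thought to be an ordinary ring bond, and the forecaster expected it to give way only as the nitrogen lone pair built the new double bond to C2. The forecaster therefore expected C2-C3 to be the further along of the two at the saddle point, with C2-C3 greatly stretched and C5-N4 only slightly lengthened. The forecaster argued that the energy stored in the two rings and the two new double bonds of the product should keep the barrier well under that of an ordinary ring cleavage of this kind.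

What does the four-membered ring look like at the saddle point? The calculation gives lengths of 1.68 Å for C2-C3 and 2.25 Å for C5-N4 at the transition state. On the shared edge: the forecast of 2.15 Å for C2-C3 came out 0.47 Å too long. On the carbon-nitrogen bond: the forecast of 1.80 Å for C5-N4 came out 0.45 Å too short.

Lengths of different kinds of bond are hard to set against each other, and bond orders give a second view; by bond order is meant the Wiberg bond order in the IAO basis, by charge the IAO charge, at B3LYP-D3(BJ)/def2-SVP on the data set's geometries. The calculation gives C2-C3 with a bond order of 0.62 at the transition state and C5-N4 with a bond order of 0.52. The two bonds that gain double-bond character appear as C3-C5 with a bond order of 1.30 and C2-N4 with a bond order of 1.34. On how far each breaking bond has come: C2-C3 stands at 31% of its change in bond order, and C5-N4 stands at 50% of its change in bond order. On the two breaking bonds set against each other: the blind forecast that C2-C3 would be further along than C5-N4 at the transition state is one that the numbers lean against: they put C5-N4 ahead, though not by enough on every measure for a firm call. On the place of the transition state between the two sides: the saddle point is central.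

How is the charge spread over the ring atoms there? The calculation finds a charge of 0.31 e on C2 at the transition state and a charge of -0.46 e on N4. The other two ring atoms carry a charge of 0.15 e on C3 and a charge of -0.04 e on C5.

The remaining questions concern energy, and what follows is electronic energy at B3LYP-D3/TZVP in the gas phase wherever nothing else is named, with each barrier counted from the reactant as the data set optimised it on its own. The energies are the RGD1 data set's own, at B3LYP-D3/TZVP; the set assigned the saddle point to this reaction with a trained classifier and reports no path followed from it at a DFT level; bond orders and charges are ours, at B3LYP-D3(BJ)/def2-SVP on the data set's geometries. The data set lists this step in the opposite direction: the side told here as the reactant is the one that it lists as the product, and the barrier told here is counted from the data set's own energies of the saddle point and of that side. For the opening of the bicycle the calculation gives a barrier in electronic energy at B3LYP-D3/TZVP in the gas phase (above the reactant as the data set optimised it on its own) that comes to 54.2 kcal/mol. On the height of this barrier: the blind forecast of 30.0 kcal/mol for the barrier in electronic energy at B3LYP-D3/TZVP in the gas phase (above the reactant as the data set optimised it on its own) came out 24.2 kcal/mol too low. For the two sides the calculation gives a reaction energy in electronic energy at B3LYP-D3/TZVP in the gas phase (between the molecules of the two sides, each as the data set optimised it on its own) that comes to -33.2 kcal/mol. For the back reaction, which closes both rings again, the calculation gives a reverse barrier in electronic energy at B3LYP-D3/TZVP in the gas phase (above the product as the data set optimised it on its own) that comes to 87.4 kcal/mol.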